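How high is the barrier of this step, when one saddle point can be quoted as several different numbers?

Start with the drawing: `CC(C)/[C:8](=[C:2](\C)[CH-:4][N+:10]#[C:5]C)[CH3:9]>>CC(C)[C:8](/[C:2](C)=[CH:4]\[N:10]=[CH:5]\C)=[CH2:9]`. On the left, C5 carries a methyl group and a triple bond to the positively charged N10. N10 is joined to C4, the negatively charged carbon with one hydrogen, and C4 is joined to C2. C2 bears a methyl group and a double bond to C8, and C8 bears an isopropyl group and the methyl carbon C9, which holds H9.

The step drawn here, read from left to right, is a [1,6] shift of hydrogen from a methyl group, cis to the dipole on the far carbon of the vinyl group, to the nitrile carbon of a C-vinyl nitrile ylide, giving a 2-azatriene.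

The H9-C5 bond forms and the H9-C9 bond breaks. C9-C8 rises to a double bond, C8-C2 drops to a single bond, C2-C4 rises to a double bond, and N10-C5 drops from a triple to a double bond.

So the questions are these. How high is the climb to the saddle point? Where does it stand in each kind of energy? From which minimum is it counted? Where does the step lead?

Unless something else is named, an energy here is an electronic energy at ωB97M-V/def2-TZVP on geometries from B3LYP-D3(BJ)/def2-SVP in the gas phase and a barrier is counted from the reactant at its lowest located minimum. On that convention, the step faces a 14.4 kcal/mol barrier at ωB97M-V/def2-TZVP//B3LYP-D3(BJ)/def2-SVP in the gas phase, in electronic energy, above the reactant at its lowest located minimum.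

Now take the kinds of energy in turn, beginning with the vibrations. Zero-point energy brings a 12.3 kcal/mol barrier at ωB97M-V/def2-TZVP//B3LYP-D3(BJ)/def2-SVP in the gas phase, in electronic energy with zero-point energy, above the reactant at its lowest located minimum. Enthalpy comes next, with an 11.3 kcal/mol barrier at ωB97M-V/def2-TZVP//B3LYP-D3(BJ)/def2-SVP in the gas phase, in enthalpy, above the reactant at its lowest located minimum. Free energy gives a 14.5 kcal/mol barrier at ωB97M-V/def2-TZVP//B3LYP-D3(BJ)/def2-SVP in the gas phase, in free energy (harmonic, 1 atm), above the reactant at its lowest located minimum.

The treatment of low modes after Grimme gives each vibration an entropy between that of a harmonic oscillator and that of a free rotor, nearer the rotor the softer the vibration, while zero-point energy and enthalpy stay harmonic. With that treatment, the calculation arrives at a 13.7 kcal/mol barrier at ωB97M-V/def2-TZVP//B3LYP-D3(BJ)/def2-SVP in the gas phase, in free energy (low modes after Grimme, 1 atm), above the reactant at its lowest located minimum.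

The molar standard state comes last, and with it the same treatment has a 13.7 kcal/mol barrier at ωB97M-V/def2-TZVP//B3LYP-D3(BJ)/def2-SVP in the gas phase, in free energy (low modes after Grimme, 1 M), above the reactant at its lowest located minimum. The harmonic treatment on that standard state has a 14.5 kcal/mol barrier at ωB97M-V/def2-TZVP//B3LYP-D3(BJ)/def2-SVP in the gas phase, in free energy (harmonic, 1 M), above the reactant at its lowest located minimum.

From where does the count begin? The minimum at the reactant end of the path is a starting point of its own. The step then has a 13.4 kcal/mol barrier at ωB97M-V/def2-TZVP//B3LYP-D3(BJ)/def2-SVP in the gas phase, in electronic energy, above the minimum at the reactant end of the path.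

Where does the step lead? The product is `C=C(/C(C)=C\N=C\C)C(C)C`. The calculation finds a -20.9 kcal/mol reaction energy at B3LYP-D3(BJ)/def2-SVP in the gas phase, in electronic energy, between the minima at the two ends of the path. The step has a -26.7 kcal/mol reaction energy at ωB97M-V/def2-TZVP//B3LYP-D3(BJ)/def2-SVP in the gas phase, in electronic energy, between the minima at the two ends of the path.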